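What happens to the bonds when `CC[C@@H:9](C)[C:6](=O)[N:7]=[N+:5]=[N-:2]` gives `CC[C@@H](C)N=C=O` and `N#N`, and what does the path look like from the reactant end to the product end?

C9-N7 has to form, and C9-C6 and N7-N5 have to break. The labelled reaction is `CC[C@@H:9](C)[C:6](=O)[N:7]=[N+:5]=[N-:2]>>CC[C@@H:9](C)[N:7]=[C:6]=O.[N:5]#[N:2]`. Two bonds break and one forms. In the reactant, `CC[C@@H:9](C)[C:6](=O)[N:7]=[N+:5]=[N-:2]`, C9 carries a methyl group, an ethyl group and a hydrogen, and its remaining bond goes to the carbonyl carbon C6. C6 is joined to N7 by a single bond as drawn. N7 is bonded to N5, and N5 to N2, with a formal positive charge on N5 and a formal negative charge on N2. In the products, `CC[C@@H:9](C)[N:7]=[C:6]=O` and `[N:5]#[N:2]`, C9 is bonded to N7 and no longer to C6, so this carbon moves from C6 to N7 with its three substituents. C6 keeps its oxygen, and C6-N7 rises to a double bond. N5 and N2 leave as a molecule of their own, with the double bond drawn in the reactant replaced by a triple bond.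

Three questions are open. Where on the path does the transition state lie? How high is it? And do the bonds change together or one after the other?

Two conventions come in here. By bond order is meant the Wiberg bond order in the IAO basis. Energies are given in electronic energy at B3LYP-D3(BJ)/def2-SVP in the gas phase, unless something else is named, and a barrier is counted from the minimum at the reactant end of the path.

Start with the place of the saddle point on the path. The transition state comes at 23% of the stretch of the path in which the bonds change, and judged by how far the bond changes have come, the transition state is early. The climb to that saddle point comes out as a 34.0 kcal/mol barrier in electronic energy above the minimum at the reactant end of the path at B3LYP-D3(BJ)/def2-SVP in the gas phase. Beside it stands a 26.1 kcal/mol barrier in electronic energy above the minimum at the reactant end of the path at ωB97M-V/def2-TZVP//B3LYP-D3(BJ)/def2-SVP in the gas phase.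

What does the molecule look like at this place? Three contacts carry the answer: the new one between C9 and N7, the link from C9 to C6, and the link between N7 and N5 that has to go. At 23% of the stretch of the path in which the bonds change the electronic energy at B3LYP-D3(BJ)/def2-SVP in the gas phase is 34.0 kcal/mol above the minimum at the reactant end of the path, with C9-N7 at 2.20 Å (bond order 0.15), C9-C6 at 1.60 Å (0.76), N7-N5 at 1.79 Å (0.49).

The next place to look is close to the product end of the stretch. What is left of C9-C6 there, how long is C9-N7, and does N7 still hold on to N5? At 97% of that stretch the energy is -27.8 kcal/mol, with C9-N7 at 1.53 Å (bond order 0.86), C9-C6 at 2.14 Å (0.05), N7-N5 at 2.78 Å (0.01).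

There remains the question of the sequence. It is put to N7-N5 against each of the two bonds at C9. The path runs in one stage. As for the sequence, along the path C9-N7 lags behind N7-N5, and along the path N7-N5 changes before C9-C6.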